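`O=[C:8]1[O:3][CH2:1][C@H:5]1OC(F)(F)F>>O=[C:8]=[O:3].FC(F)(F)O[CH:5]=[CH2:1]`

`O=[C:8]1[O:3][CH2:1][C@H:5]1C(F)(F)F>>O=[C:8]=[O:3].FC(F)(F)[CH:5]=[CH2:1]`

The two reactions shown share their class: either one, taken from left to right as drawn, is a loss of carbon dioxide from a beta-lactone ([2+2] cycloreversion to an alkene).

The trifluoromethoxy member and the trifluoromethyl member differ in a single change: the group on C5, which is a trifluoromethoxy group in the one and a trifluoromethyl group in the other. The left-hand side of each reaction is one molecule, a beta-lactone whose four-membered ring holds three carbons and one oxygen. Around that ring, C8, the carbonyl carbon, is bonded to O3 and to C5, and C1 is bonded to O3 and to C5. The right-hand side of each reaction is two molecules, carbon dioxide and an alkene. Carbon dioxide holds C8 and O3; the alkene holds C5 and C1. The bonds C5-C8 and C1-O3 are gone on the right-hand side. O3-C8 rises to a double bond, and C5-C1 rises to a double bond. In both members the changed group stands directly on C5, an atom whose bonds change: on the left-hand side as a substituent of the ring, on the right-hand side as a substituent of the alkene. The trifluoromethoxy group is joined to C5 through its oxygen atom, the trifluoromethyl group through its carbon atom.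

Neither the level nor the medium changes: each number is a reaction energy at B3LYP-D3(BJ)/def2-SVP in the gas phase; reactants and products keep the structures optimised at B3LYP-D3(BJ)/def2-SVP, where their harmonic frequencies are computed as well; right-hand side less left-hand side, taken between the separate, relaxed molecules of the two sides: that is either member's reaction energy; which member has the lower, that is the more negative, reaction energy is said only for differences above 1.0 kcal/mol; in the free energies the temperature is 298.15 K and each molecule is an ideal gas at 1 atm; where one molecule becomes two, vibration is traded for the free motion of a further molecule, and the entropy so gained puts the reaction energy in free energy below the electronic one. The trifluoromethoxy member's reaction energy in electronic energy amounts to -16.7 kcal/mol, the trifluoromethyl member's to -11.6 kcal/mol; the two differ by 5.1 kcal/mol, with the trifluoromethoxy member the lower. In free energy, -30.8 kcal/mol is computed as the reaction energy of the trifluoromethoxy member, -25.5 kcal/mol as that of the trifluoromethyl member; the two differ by 5.3 kcal/mol, with the trifluoromethoxy member the lower. On paper, the trifluoromethyl member's reaction forwards and the trifluoromethoxy member's backwards add up to an exchange, whose energy is the trifluoromethyl member's reaction energy less the trifluoromethoxy member's. Between electronic energy and free energy the shifts in reaction energy are -14.1 kcal/mol for the trifluoromethoxy member, -13.9 kcal/mol for the trifluoromethyl member: the difference goes from +5.1 kcal/mol to +5.3 kcal/mol, a change of 0.2 kcal/mol. From 106 reactions of this class 196 pairs were formed and counted: 0.4 kcal/mol is the median size of a difference's change, 13.7 kcal/mol that of a reaction energy's shift; in eight pairs out of ten the change is 0.7 kcal/mol or less; a lower member can be named in electronic energy in 140 pairs: in free energy the same member is lower in 133, the other in none, and the call is too close in 7; the pairs counted for the class include this pair. In the case of one more pair from this class, estimate the difference in free energy by the one in electronic energy; eight times out of ten the two lie within 0.7 kcal/mol; in 133 of the 140 ranked pairs the lower member stays the same; a difference changes by 0.4 kcal/mol in the median, a reaction energy on its own shifts by 13.7 kcal/mol: at least twice as much; what is measured is the change of the kind of energy, not the error of the harmonic treatment. This pair: a change of 0.2 kcal/mol in the difference, within the 0.7 kcal/mol that covers eight pairs in ten; in electronic energy as in free energy, the lower reaction energy belongs to the trifluoromethoxy member.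

How often such an estimate holds was counted on some computed cases of the class; for further cases it may hold less often.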